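`C/[CH:8]=[CH:9]/[CH2:3][B-:5](F)(F)[N+:1](C1CC1)=[CH2:4]>>C[C@H:8]([CH2:4][N:1](C1CC1)[B:5](F)F)[CH:9]=[CH2:3]`

`CC(C)[N+:1](=[CH2:4])[B-:5](F)(F)[CH2:3]/[CH:9]=[CH:8]/C>>CC(C)[N:1]([CH2:4][C@H:8](C)[CH:9]=[CH2:3])[B:5](F)F`

As drawn, from left to right, either reaction is a transfer of the allyl group from boron to the imine carbon within the adduct of an allylborane with an imine, over a ring of six, giving an aminoborane.

What stays the same in the cyclopropyl member and the isopropyl member is the core. N1 carries a positive charge, is double-bonded to the methylene carbon C4 and is single-bonded to B5. B5 carries a negative charge and two fluorines, and it holds a butenyl chain through C3. C3 is joined to C9, C9 is double-bonded to C8, and C8 bears a methyl group.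

In both members, C8-C4 forms and C3-B5 breaks in the same step. C9-C3 rises to a double bond, while C8-C9 and N1-C4 each drop to a single bond. The reacting ring is made up of C3, C9, C8, C4, N1 and B5.

The one group that is changed stands on N1: a cyclopropyl group in the cyclopropyl member, an isopropyl group in the isopropyl member. N1 is one of the six ring atoms, bonded directly to C4, which takes up the new bond, and to B5, which gives up its bond to C3.

Each product is an aminoborane. N1 keeps its group and holds a neutral boron, B5, with two fluorines, and also C4, now bonded to C8. C8 carries the methyl group and a terminal alkene made of C9 and C3.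

A barrier means, for both members, the height above the reactant at its lowest located minimum; which barrier is the lower is said only for gaps over 1.0 kcal/mol; the kind of energy and the medium stay the same throughout: electronic energy, in the gas phase; both levels use one set of geometries, optimised at B3LYP-D3(BJ)/def2-SVP.

For the cyclopropyl member the barrier at B3LYP-D3(BJ)/def2-SVP is 6.6 kcal/mol, for the isopropyl member it is 7.5 kcal/mol; the gap, 0.9 kcal/mol, is too close to call.

The cyclopropyl member's barrier stands at 9.5 kcal/mol and the isopropyl member's at 10.6 kcal/mol at ωB97M-V/def2-TZVP; the gap is 1.1 kcal/mol, and the lower barrier is the cyclopropyl member's.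

Between B3LYP-D3(BJ)/def2-SVP and ωB97M-V/def2-TZVP the two barriers move by +2.9 kcal/mol (the cyclopropyl member) and +3.1 kcal/mol (the isopropyl member); the isopropyl member's barrier less the cyclopropyl member's makes a gap of +0.9 kcal/mol before the change and of +1.1 kcal/mol after, a move of 0.2 kcal/mol.

For the 182 pairs counted in this class, which 134 reactions make up, the same change of level moves a barrier by 4.0 kcal/mol in the median and a pair's gap by 0.5 kcal/mol, sizes without sign; eight of ten gaps move by 0.9 kcal/mol or less; the order that is called at B3LYP-D3(BJ)/def2-SVP, in 117 pairs, stands at ωB97M-V/def2-TZVP in 112, is turned round in none and is too close to call in 5; the class's count takes in this pair too.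

Turning to a further pair of the class, the gap at ωB97M-V/def2-TZVP is usually found within 0.9 kcal/mol of the gap at B3LYP-D3(BJ)/def2-SVP; a single barrier is another matter: its median move, 4.0 kcal/mol, is at least twice the gap's, 0.5 kcal/mol; how true either level is lies outside these numbers.

With 0.2 kcal/mol, the move of this pair's gap lies within the allowance of 0.9 kcal/mol; too close to call at B3LYP-D3(BJ)/def2-SVP, the pair's order is called at ωB97M-V/def2-TZVP: the cyclopropyl member has the lower barrier.

How often such an estimate holds was counted on some computed cases of the class; for further cases it may hold less often.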